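The forecaster thought of the carbonyl oxide in `[CH2:5]=[O+:6][O-:8].CO[C:9](C)=[CH2:2]>>CO[C@@:9]1(C)[CH2:5][O:6][O:8][CH2:2]1` as a highly reactive dipole. A low-lying empty orbital should give that molecule an electrophilic role, but the forecaster mistakenly placed this orbital on the terminal oxygen, when in a carbonyl oxide it is largest on the carbon.

As drawn, from left to right, this step is a 1,3-dipolar cycloaddition of a carbonyl oxide to an alkene. Partner A is `[CH2:5]=[O+:6][O-:8]`, which bears C5, O6 and O8, and partner B is `[CH2:2]=[C:9](C)OC`, which bears C2 and C9. Two bonds form, C5-C9 and O8-C2. C5-O6 drops to a single bond, and C9-C2 drops to a single bond. C9 bears a methoxy group and a methyl group, while C2 is the methylene end of the alkene. The product is a five-membered ring that holds two adjacent oxygens.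

The methoxy group on C9 was expected to push electron density onto C2, and that push should make C2 the nucleophilic end of the alkene. Having placed the empty orbital on the terminal oxygen, the forecaster expected a strong interaction between O8 and C2 from the outset. The O8-C2 distance should therefore be short at the transition state. C5-C9 should stay long there because C9 would be the more positively polarized carbon and the one bearing the methyl group. The forecaster reasoned that the barrier should be small because the dipole is so reactive and the alkene so electron-rich. Bond formation should be only beginning at the saddle point of so exothermic a step, and the transition state should therefore lie early.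

The calculation comes next, and the height of the climb is the place to begin. What follows is electronic energy at ωB97M-V/def2-TZVP on geometries from B3LYP-D3(BJ)/def2-SVP in the gas phase wherever nothing else is named, with each barrier counted from the separated molecules. The two partners meet at a barrier of 3.4 kcal/mol in electronic energy above the separated molecules at ωB97M-V/def2-TZVP//B3LYP-D3(BJ)/def2-SVP in the gas phase. The blind forecast of 4.0 kcal/mol for the barrier in electronic energy above the separated molecules at ωB97M-V/def2-TZVP//B3LYP-D3(BJ)/def2-SVP in the gas phase lies 0.6 kcal/mol over the calculated value and counts as a hit. For the step as a whole, the computed energies come to a -63.0 kcal/mol reaction energy in electronic energy between the separate, relaxed molecules of the two sides at ωB97M-V/def2-TZVP//B3LYP-D3(BJ)/def2-SVP in the gas phase.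

What lies between the two ends? The path has a single stage, and its transition state is exo. Endo and exo go by the alkene's methyl group here, and not by its ether group. The optimised structure has a C5-C9 distance of 2.25 Å at the transition state. For this bond, the forecast of 2.60 Å for C5-C9 is 0.35 Å longer than the calculated value. The other new bond shows an O8-C2 distance of 2.33 Å. The forecast of 2.05 Å for O8-C2 is 0.28 Å shorter than the calculated value. In the ring at the end of the path, the two bonds stand at a C5-C9 distance of 1.55 Å at the product end of the path and an O8-C2 distance of 1.42 Å.

Reaching the geometry of the saddle point has its price, since the electronic distortion energy of partner A at B3LYP-D3(BJ)/def2-SVP in the gas phase, 7.5 kcal/mol, is larger than that of partner B, 4.9 kcal/mol. Against that price stands an electronic interaction energy of -13.1 kcal/mol between the two distorted partners at the transition state at B3LYP-D3(BJ)/def2-SVP in the gas phase.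

The frontier orbitals describe the two molecules before they meet. Partner A has the HOMO of partner A at -6.7 eV at B3LYP-D3(BJ)/def2-SVP and the LUMO of partner A at -2.6 eV at B3LYP-D3(BJ)/def2-SVP. Partner B has the HOMO of partner B at -6.1 eV at B3LYP-D3(BJ)/def2-SVP and the LUMO of partner B at 1.0 eV at B3LYP-D3(BJ)/def2-SVP. Across the two pairings of these orbitals, the gap from the HOMO of partner A to the LUMO of partner B at B3LYP-D3(BJ)/def2-SVP, 7.7 eV, is larger than the gap from the HOMO of partner B to the LUMO of partner A at B3LYP-D3(BJ)/def2-SVP, 3.6 eV.

Charges are IAO charges and bond orders are Wiberg bond orders in the IAO basis, at B3LYP-D3(BJ)/def2-SVP. On the flow of electrons between the molecules, partner B has given up 0.13 e of charge at the transition state, and partner A has taken up 0.13 e of charge at the transition state.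

How far have the bonds come at the saddle point? C5-C9 has made 29% of its change in bond order at the transition state, and O8-C2 has made 25% of its change in bond order. On average the two forming bonds stand at 27% of their change in bond order, with a synchronicity of 0.93 at the transition state. Within the two partners, the computed structure has C5-O6 with a bond order of 1.35 at the transition state and C9-C2 with a bond order of 1.53. The blind forecast that the transition state would be early holds: this is an early transition state.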